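`O=[C:2]=[C:8](C(F)(F)F)C(F)(F)F.[CH:1]#[CH:5]`

Two trifluoromethyl groups on C8, an oxygen on C2 and one hydrogen each on C1 and C5: these are what sit at the reacting atoms in `O=[C:2]=[C:8](C(F)(F)F)C(F)(F)F.[CH:1]#[CH:5]>>O=[C:2]1[C:8](C(F)(F)F)(C(F)(F)F)[CH:5]=[CH:1]1`. The step drawn here, read from left to right, is a [2+2] cycloaddition of a ketene with an alkyne to a cyclobutenone. In the ketene, C2 stands between the oxygen and C8, with a double bond to each and no hydrogen on it. The alkyne consists of C1 and C5 joined by a triple bond, with nothing on either carbon beyond its hydrogen. Two bonds form: C8-C5 and C2-C1. C8-C2 drops to a single bond, and C1-C5 drops to a double bond. The product is a four-membered ring with C2, C8, C5 and C1 in turn around it. In this ring, C8 has four carbon neighbours: C2, C5 and the carbons of the two trifluoromethyl groups. No structure was relaxed in a solvent model: each such model acts on the gas-phase geometries as they are; a barrier is counted from the separated molecules; barriers are told in electronic energy, at B3LYP-D3(BJ)/def2-SVP. From the gas phase to a conductor-like polarizable continuum model of acetonitrile this step's barrier goes from 26.1 kcal/mol to 22.2 kcal/mol, and the shift is -3.9 kcal/mol. Taking the 80 counted steps of the class together, the same change of medium shifts the barrier by -1.7 kcal/mol in the median, and by -3.2 kcal/mol to -0.4 kcal/mol in eight of ten; this step, itself counted, lies below that span. Should a further step of the class come up, take 1.7 kcal/mol off its barrier in the gas phase to estimate the one in the conductor-like model of acetonitrile; the margin that goes with the estimate is 1.5 kcal/mol, the farthest that the span runs from its median; the margin tells how well the one medium's barrier can stand in for the other's, nothing on the continuum model's accuracy; with 1.5 kcal/mol of margin on 1.7 kcal/mol, eight cases of ten share the sign of the shift, while its size runs from -3.2 kcal/mol to -0.4 kcal/mol. Carried out on this step, the rule gives 26.1 kcal/mol less 1.7 kcal/mol, that is 24.4 kcal/mol, and the calculation in the conductor-like model of acetonitrile has 22.2 kcal/mol, so that 2.2 kcal/mol lies between the two, outside the margin; the barrier in the gas phase, left as it is, lies 3.9 kcal/mol from the value computed in the conductor-like model of acetonitrile.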